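Drawing first: `C/[CH:4]=[CH:6]/[CH2:5][O:8]/[CH:9]=[CH:1]\c1cccc(Cl)c1>>C[C@H:4]([CH:6]=[CH2:5])[C@H:1](c1cccc(Cl)c1)[CH:9]=[O:8]`. C1 carries the aryl ring with its chloro group and is doubly bonded to C9. C9 is joined to the ether oxygen O8, and O8 to the methylene carbon C5. C5 is joined to C6, and C6 is doubly bonded to C4, which bears a methyl group. As drawn, from left to right, this step is a Claisen-type [3,3]-sigmatropic rearrangement of an allyl vinyl or allyl aryl ether, sulfide or amine. Reading the two sides against each other: the new bond C1-C4 forms and O8-C5 breaks. C9-O8 rises to a double bond, giving an aldehyde, and C5-C6 rises to a double bond, giving a terminal vinyl group. C1-C9 and C6-C4 each drop to a single bond. The reacting atoms form a ring of six atoms, and at the transition state that ring is a boat.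

What should that cost? The forecaster reasoned that the aryl ring on C1 would help carry partial radical or charge buildup there and lower the barrier. It thought the methyl on C4 would raise the barrier slightly. The forecaster expected a boat to cost more than a chair because eclipsing would build along the forming and breaking bonds. It reasoned that the aryl group on C1 would also be forced near C4 and its methyl. The forecaster expected energy to be released because a carbon-oxygen double bond and a carbon-carbon single bond would replace a carbon-oxygen single bond and a carbon-carbon double bond. It reasoned that lost aryl conjugation would make that release smaller than in the plain parent case.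

Now the energies. Here the level is ωB97M-V/def2-TZVP//B3LYP-D3(BJ)/def2-SVP in the gas phase, energies are told in electronic energy and a barrier is measured from the reactant at its lowest located minimum, save where something else is named. The calculation arrives at a barrier of 33.9 kcal/mol in electronic energy above the reactant at its lowest located minimum at ωB97M-V/def2-TZVP//B3LYP-D3(BJ)/def2-SVP in the gas phase. The blind forecast of 30.0 kcal/mol for the barrier in electronic energy above the reactant at its lowest located minimum at ωB97M-V/def2-TZVP//B3LYP-D3(BJ)/def2-SVP in the gas phase turned out 3.9 kcal/mol too low.

Same geometries, other levels: the barrier in electronic energy above the reactant at its lowest located minimum in the gas phase, always with the saddle point and the minima on both sides as optimised at B3LYP-D3(BJ)/def2-SVP, comes to 26.5 kcal/mol at B3LYP-D3(BJ)/def2-SVP, 24.7 kcal/mol at B3LYP-D3(BJ)/6-31G(d), 35.6 kcal/mol at M06-2X/def2-TZVP, 30.9 kcal/mol at PBE0-D3(BJ)/def2-SVP and 33.9 kcal/mol at ωB97M-V/def2-TZVP. Worth noting each shift separately, against the level that made the geometry. Set against B3LYP-D3(BJ)/def2-SVP, B3LYP-D3(BJ)/6-31G(d)//B3LYP-D3(BJ)/def2-SVP lowers the barrier, counted from the reactant at its lowest located minimum, by 1.8 kcal/mol; both barriers are in electronic energy in the gas phase. Next, set against B3LYP-D3(BJ)/def2-SVP, PBE0-D3(BJ)/def2-SVP//B3LYP-D3(BJ)/def2-SVP raises the barrier, counted from the reactant at its lowest located minimum, by 4.4 kcal/mol; both barriers are in electronic energy in the gas phase. And for the last one, set against B3LYP-D3(BJ)/def2-SVP, M06-2X/def2-TZVP//B3LYP-D3(BJ)/def2-SVP raises the barrier, counted from the reactant at its lowest located minimum, by 9.1 kcal/mol; both barriers are in electronic energy in the gas phase.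

On to where the step leads. The path ends with a -15.4 kcal/mol reaction energy in electronic energy between the minima at the two ends of the path at ωB97M-V/def2-TZVP//B3LYP-D3(BJ)/def2-SVP in the gas phase. The geometry's own level returns a -12.6 kcal/mol reaction energy in electronic energy between the minima at the two ends of the path at B3LYP-D3(BJ)/def2-SVP in the gas phase. The step yields a -14.1 kcal/mol reaction energy in electronic energy between the reactant and the product, each at its lowest located minimum at ωB97M-V/def2-TZVP//B3LYP-D3(BJ)/def2-SVP in the gas phase. The blind forecast of -17.0 kcal/mol for the reaction energy in electronic energy between the reactant and the product, each at its lowest located minimum at ωB97M-V/def2-TZVP//B3LYP-D3(BJ)/def2-SVP in the gas phase turned out 2.9 kcal/mol too low.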